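The question is how high the barrier of `Br[C:2]([CH:5]=[CH2:9])=[CH2:8].COCC[CH:1]=[O:6]>>COCC[C@@H:1]1[CH2:8][C:2](Br)=[CH:5][CH2:9][O:6]1` stands and what its transition state looks like.

The forecaster saw only the structures, the bonds that change, the level and the medium; it saw no number of the calculation. As drawn, from left to right, this step is a hetero-Diels-Alder reaction of a diene with a heterodienophile. Partner A is `[CH2:9]=[CH:5][C:2](=[CH2:8])Br`, which bears C2, C5, C8 and C9, and partner B is `COCC[CH:1]=[O:6]`, which bears C1 and O6. The drawing shows that C8-C1 and C9-O6 form, and the product carries a ring of six atoms: O6, C1, C8, C2, C5 and C9. C2-C5 rises to a double bond, while C8-C2, C5-C9 and C1-O6 each drop to a single bond. The bromine stays on C2 and the ether chain stays on C1.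

The forecaster reasoned that an aldehyde without a catalyst is a poor dienophile. It expected the barrier to stand well above that of a simple diene with an olefin. The forecaster judged that the bromine on C2 would neither strongly accelerate nor retard the diene, and that the ether chain would be a spectator. The forecaster pictured C8 attacking the carbonyl carbon C1 as a nucleophile, so C8-C1 should be the shorter of the two new bonds. The forecaster reasoned that C9-O6 should stay longer, since the lone pair on O6 would be less engaged at that stage and the bond would be more ionic in character. The forecaster judged that the diene and the carbonyl group would distort moderately, and it concluded that the transition state would be central.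

Now to the calculation, and to the energies of the step. Unless something else is named, an energy here is an electronic energy at ωB97M-V/def2-TZVP on geometries from B3LYP-D3(BJ)/def2-SVP in the gas phase and a barrier is counted from the separated molecules. The medium comes up for inspection along the way. Going from the gas phase to the SMD (solvation model based on density) continuum model of toluene at B3LYP-D3(BJ)/def2-SVP, in electronic energy, moves the barrier, counted from the separated molecules, by 0.2 kcal/mol: the two values count as about the same. In the same way, going from the gas phase to the SMD (solvation model based on density) continuum model of acetonitrile at B3LYP-D3(BJ)/def2-SVP, in electronic energy, moves the barrier, counted from the separated molecules, by 0.1 kcal/mol: the two values count as about the same. Next comes the choice of functional and basis set: keeping the structures of the saddle point and of the minima on both sides as B3LYP-D3(BJ)/def2-SVP gave them, the barrier in electronic energy above the separated molecules in the gas phase is 22.6 kcal/mol at B3LYP-D3(BJ)/def2-SVP, 21.1 kcal/mol at B3LYP-D3(BJ)/6-31G(d), 27.8 kcal/mol at M06-2X/def2-TZVP, 26.1 kcal/mol at ωB97X-D/def2-SVP and 27.7 kcal/mol at ωB97M-V/def2-TZVP. The blind forecast of 27.5 kcal/mol for the barrier in electronic energy above the separated molecules at ωB97M-V/def2-TZVP//B3LYP-D3(BJ)/def2-SVP in the gas phase came out 0.2 kcal/mol too low, which counts as a hit.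

Over the whole step, the calculation arrives at a -29.8 kcal/mol reaction energy between the separate, relaxed molecules of the two sides, in electronic energy at ωB97M-V/def2-TZVP//B3LYP-D3(BJ)/def2-SVP in the gas phase. Reaching the geometry of the saddle point costs each partner energy, and the electronic distortion energy of partner A at B3LYP-D3(BJ)/def2-SVP in the gas phase, 25.1 kcal/mol, is larger than that of partner B, 15.7 kcal/mol. Set against those two costs, the computed structure has an electronic interaction energy of -18.3 kcal/mol between the two distorted partners at the transition state at B3LYP-D3(BJ)/def2-SVP in the gas phase.

Next comes the geometry. The saddle point is exo, and its reacting atoms form a ring of six. For the new carbon-carbon bond, the optimised structure has C8-C1 at 2.06 Å at the transition state. The forecast of 2.05 Å for C8-C1 came out 0.01 Å too short, which counts as a hit. The new carbon-oxygen bond stands with C9-O6 at 2.05 Å. The forecast of 2.35 Å for C9-O6 came out 0.30 Å too long. The path closes with C8-C1 at 1.53 Å at the product end of the path and C9-O6 at 1.41 Å.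

The last question is how far the bonds have come at the saddle point. The bond orders are of Wiberg's kind, in the IAO basis and the charges are IAO charges, at B3LYP-D3(BJ)/def2-SVP. For the bonds of the two partners, the computed values are a C2-C5 bond order of 1.38 at the transition state, a C8-C2 bond order of 1.42 and a C5-C9 bond order of 1.49, and the carbonyl group stands at a C1-O6 bond order of 1.45. Of the new bonds, the bond order of C9-O6 at the transition state, 0.34, is smaller than that of C8-C1, 0.46. C8-C1 has made 46% of its change in bond order at the transition state, and C9-O6 has made 34% of its change in bond order. The two forming bonds have made 40% of their change in bond order on average, and the structure has a synchronicity of 0.85 at the transition state. The path runs in one stage. The blind forecast that the transition state would be central holds: the saddle point is central.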